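`Cc1ccc([C:8]#[C:4][CH2:7][O:9][S@@:5](C)=O)cc1`

The structures as drawn set a para-methylphenyl ring on C8 and a methyl group on S5: `Cc1ccc([C:8]#[C:4][CH2:7][O:9][S@@:5](C)=O)cc1>>Cc1ccc([C:8](=[C:4]=[CH2:7])[S@:5](C)(=O)=[O:9])cc1`. As drawn, from left to right, this step is a [2,3] rearrangement of a propargyl sulfinate to an allenyl sulfone. In the reactant C8 is joined by a triple bond to C4, which carries a methylene carbon, C7. C7 bears two hydrogens and O9, and O9 links it to S5. S5 holds the methyl group and a doubly bonded oxygen besides O9, and it is drawn with a defined configuration. In the step, a new bond closes between C8 and S5, and the C7-O9 bond breaks. C4-C7 rises to a double bond, and O9-S5 rises to a double bond as well. C8-C4 goes from a triple bond to a double bond. At the saddle point the reacting atoms C8, C4, C7, O9 and S5 form a ring of five atoms. The product is an allene, with C7 as its methylene end and C4 as its middle carbon. C8, at the other end, carries the para-methylphenyl ring and S5. S5 holds the methyl group and two doubly bonded oxygens, O9 among them. Every structure stays as optimised in the gas phase; a solvent model changes the energy alone; the zero of every barrier is the reactant at its lowest located minimum; the barriers told here are electronic energies, all at B3LYP-D3(BJ)/def2-SVP. For this step the calculation gives a barrier of 34.6 kcal/mol in the gas phase and of 32.9 kcal/mol in a conductor-like polarizable continuum model of acetonitrile: a change of -1.7 kcal/mol. Taking the 79 counted steps of the class together, this change of medium moves the barrier by -1.9 kcal/mol in the median; -3.1 kcal/mol to -1.3 kcal/mol covers eight of ten steps; this step, itself counted, lies within that span. If a further step of this class is in question, to get the barrier in the conductor-like model of acetonitrile, take 1.9 kcal/mol off the one in the gas phase, the margin being 1.2 kcal/mol, the span's greatest distance from the median; the margin speaks of the shift alone and leaves open whether the continuum model is right; the margin of this class is larger than half of its median shift (1.2 kcal/mol against 1.9 kcal/mol): in eight of ten counted steps the barrier shifts the same way, by -3.1 kcal/mol at one end and -1.3 kcal/mol at the other. On the present step 34.6 kcal/mol less 1.9 kcal/mol comes out at 32.7 kcal/mol; the barrier computed in the conductor-like model of acetonitrile is 32.9 kcal/mol; the gap, 0.2 kcal/mol, lies inside the margin; had nothing been taken off, 1.7 kcal/mol would lie between the two.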